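Which bonds have to be made and broken in `O=[C:6]=[CH2:1].CO[C:4](OC)=[CH2:8]>>CO[C:4]1(OC)[C:6](=O)[CH2:1][CH2:8]1`, and how far does the computed barrier of this step shift?

The step drawn here, read from left to right, is a [2+2] cycloaddition of a ketene with an alkene to a cyclobutanone.

Two bonds form, C1-C8 and C6-C4, and none breaks outright. C1-C6 drops to a single bond, and C4-C8 drops to a single bond. In the ketene, C6 is double-bonded to oxygen on one side and to the methylene carbon C1 on the other. In the alkene, C4 carries two methoxy groups and is double-bonded to the methylene carbon C8. The four-membered ring of the product runs C4, C6, C1, C8, and C6 is its carbonyl carbon.

Each barrier stands above the separated molecules; every structure stays as optimised in the gas phase; a solvent model changes the energy alone; all barriers rest on electronic energies from B3LYP-D3(BJ)/def2-SVP.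

In the gas phase this step's barrier is 32.7 kcal/mol; in a conductor-like polarizable continuum model of toluene it is 32.0 kcal/mol: the change of medium shifts the barrier by -0.7 kcal/mol.

Looking at all 79 counted steps of this class, the same change of medium shifts the barrier by -1.7 kcal/mol in the median, and by -3.1 kcal/mol to -0.9 kcal/mol in eight of ten; this step, itself counted, lies above that span.

As for a further step of this class, take 1.7 kcal/mol off its barrier in the gas phase to estimate the one in the conductor-like model of toluene; the margin on that is 1.4 kcal/mol (so far does the span reach from its median); such a margin leaves the continuum model's own error aside; the margin of this class is larger than half of its median shift (1.4 kcal/mol against 1.7 kcal/mol): in eight of ten counted steps the barrier shifts the same way, by -3.1 kcal/mol at one end and -0.9 kcal/mol at the other.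

Carried out on this step, the rule gives 32.7 kcal/mol less 1.7 kcal/mol, that is 31.0 kcal/mol; the calculation in the conductor-like model of toluene gives 32.0 kcal/mol, a distance of 1.0 kcal/mol, inside the margin; with nothing taken off the gap would be 0.7 kcal/mol: on this step the rule does worse than leaving the barrier as it is; a step past the span's end nearer the median may still be inside the margin, which goes by the longer side.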